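`C=[C:8](C/[C:6](C)=[C:5](\N)O)[NH2:2]`

Which bonds have to be made and which broken among C5, C6, C8 and N2 in `C=[C:8](C/[C:6](C)=[C:5](\N)O)[NH2:2]>>C=[C:8]1C[C:6]1(C)[C:5](N)(O)[NH2:2]`? A carbon-carbon bond forms, a carbon-nitrogen bond forms, a carbon-nitrogen bond breaks and a carbon-carbon double bond becomes a single bond: this pattern the step shares with the other members of its class, steps that start from one molecule, all from two public data sets, all recomputed alike. In the steps of one class the same bonds change and the same ones share an atom; the members have at most 10 non-hydrogen atoms. Now read the reactant with me. You have one open chain with two carbon-carbon double bonds. Near one end stands C8, which carries the amino nitrogen N2, a double bond to a terminal methylene group, and a saturated carbon that links it to C6. What sits on C6? You find a methyl group, that linking carbon and the double bond to C5. C5 ends the chain, with an amino group of its own and a hydroxyl group. Now name the changes by label. C6-C8 forms, between the two carbons on either side of the linking carbon. C5-N2 forms, and C8-N2 breaks: N2 changes carbon. C5-C6 drops to a single bond. Where do these atoms stand at the saddle point? C5, C6, C8 and N2 form a ring of four atoms there. And what is new in the product? You now have a ring of three carbons: C6, C8 and the linking carbon. C6 bears the methyl group and C5 outside that ring, C8 bears the double bond to the methylene group, and C5 holds two amino groups and the hydroxyl group. Geometries from B3LYP-D3(BJ)/def2-SVP; on them electronic energies in the gas phase, barriers from the minimum at the reactant end of the path. This step's barrier is 77.9 kcal/mol at M06-2X/def2-TZVP and 76.5 kcal/mol at ωB97M-V/def2-TZVP: it moves by -1.4 kcal/mol. The class's own record, 182 steps computed alike: a median move of -1.1 kcal/mol, eight of ten from -2.2 kcal/mol to -0.2 kcal/mol: this step lies inside that span. The barrier at M06-2X/def2-TZVP with the class's median added came within 1.1 kcal/mol of the barrier at ωB97M-V/def2-TZVP in eight of ten or more of these steps: allow for as much on a next step of the class. Taken as it is, this step's barrier at M06-2X/def2-TZVP misses the one at ωB97M-V/def2-TZVP by 1.4 kcal/mol; once the median is added the distance is 0.3 kcal/mol (the sum: 76.8 kcal/mol): within the allowance. This step is one of the 182 steps counted.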